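For the step `c1cc2c(cc(c(Cl)n2)[C:1](/[CH:5]=[CH:8]/c2cccnc2)=O)cc1.COC(C[S-:7])=O>>[O-]/[C:1](c1c(Cl)nc2ccccc2c1)=[CH:5]/[C@H:8](c1cccnc1)[S:7]CC(=O)OC`, how large is the barrier, and how long is C8-S7 at the transition state?

The forecaster thought that the soft sulfur anion should attack C8 and push charge through C5 onto the carbonyl oxygen to give an enolate. The forecaster was shown the structures, the changing bonds, the method and what was asked, but no number. Let us follow its thinking patiently.

The forecaster argued that the naked thiolate would be a strong donor in the gas phase. It also reasoned that ion-dipole contacts would stabilise the two partners before any bond formed, so the barrier from that arrangement should be small in proportion to the thiolate's strength. The forecaster expected the chloroquinoline on C1 to help carry the enolate charge. It reasoned that the pyridine ring on C8 should make C8 more electrophilic. The forecaster assumed that the ester group near the sulfur would weaken the thiolate as a donor and raise the barrier a little. It expected the addition to cost some conjugation between C8 and the pyridine ring. From these opposing effects the forecaster inferred a single figure for the barrier. It expected the forming C8-S7 bond at the transition state to be much longer than in the product, at a distance that it thought usual for thiolate additions of this kind.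

Turn now to the drawn structures. In the reactants C5 and C8 are joined by a double bond and S7 bears the negative charge; in the product C8-S7 is a new bond, C5-C8 and the carbonyl bond at C1 become single, C1-C5 turns into a double bond and the negative charge sits on the oxygen on C1.

As drawn, the step is a conjugate addition of a thiolate to an unsaturated carbonyl compound.

The neural network potential OrbMol v2 provided both geometries and energies. The potential mimics ωB97M-V/def2-TZVPD. A small network trained on related steps at the potential's target DFT level corrected both geometries and energies.

Here numbers mean gas-phase electronic energy, counted from the two partners' complex.

How high, then, is the barrier? The calculation yields a 3.3 kcal/mol barrier. The blind forecast of 7.0 kcal/mol for the barrier lay 3.7 kcal/mol too high. Only one starting conformer and arrangement of the partners was followed.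

Next comes a reaction energy of 2.1 kcal/mol from start to end of the path.

What do the bonds look like at the saddle point? For this question, GFN2-xTB supplied charges and Wiberg bond orders. The optimised transition state has a bond order of 0.48 for C8-S7 in the transition state, a bond order of 1.36 for C5-C8 and a bond order of 1.27 for C1-C5.

Now the two partners. The thioglycolate thiolate has given up electron density at the saddle point, and the substrate has taken up electron density at the transition state.

And the distance you asked about? The product side shows a C8-S7 separation of 1.97 Å at the product end, and the saddle point shows C8-S7 of length 2.26 Å in the transition structure. The forecast of 2.45 Å for C8-S7 came out 0.19 Å too long. One barrier of the step, forward or back, is near the error of the method. The saddle point lies below the separated partners.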